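What the forecaster could see: the structures, the bonds that change, the level, the medium and what was asked. What it could not see: any number of the calculation. So, reading along with it from the drawing, the step is `CC(C)/[CH:6]=[S+:4]/[O-:2].Fc1c(F)c(F)c([CH:9]=[CH2:8])c(F)c1F>>CC(C)[C@H:6]1[S:4][O:2][CH2:8][C@H:9]1c1c(F)c(F)c(F)c(F)c1F`.

As drawn, from left to right, this step is a 1,3-dipolar cycloaddition of a sulfine (a thiocarbonyl oxide) to an alkene.

Partner A is `CC(C)/[CH:6]=[S+:4]/[O-:2]`, which bears O2, S4 and C6, and partner B is `[CH2:8]=[CH:9]c1c(F)c(F)c(F)c(F)c1F`, which bears C8 and C9.

Reading the drawing first. C6 carries the isopropyl group and one hydrogen, S4 is bonded to both C6 and O2, and O2 carries the formal negative charge. On the other molecule, C9 carries the pentafluorophenyl group and C8 is the methylene end of the double bond. Two bonds form, C6-C9 and O2-C8, and the product is a ring of five atoms: C6, S4, O2, C8 and C9. C6-S4 drops to a single bond, and so does C9-C8.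

Now the forecaster's line of thought. The forecaster pictured C6 as the atom with the highest filled orbital density. It reasoned that the five fluorines would make partner B the electron-poor partner. It expected the empty orbital of partner B to be largest at C8. The forecaster judged the frontier-orbital match to be reasonable. It argued that O2 would be a nucleophilic atom meeting an open, strongly electrophilic carbon at C8. It expected O2-C8 to be considerably more advanced at the saddle point. It expected C6-C9 to stay long there because the isopropyl group on C6 would press against the aryl group on C9. The forecaster guessed a separate length for each of these two bonds, with C6-C9 the longer one. It expected a central transition state. For the height, the forecaster thought the orbital match would help. It expected the two large groups to add to the barrier. It also expected the lost conjugation of the sulfine to add to it. The forecaster reasoned from that balance to one barrier figure.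

Now the calculation, one question at a time.

The path has a single stage.

The optimised structure has a C6-C9 distance of 2.33 Å at the transition state, and the forecast of 2.40 Å for C6-C9 came out 0.07 Å too long, which counts as a hit. Turning to the carbon-oxygen contact, the saddle point has an O2-C8 distance of 1.95 Å. The forecast of 2.10 Å for O2-C8 came out 0.15 Å too long, which counts as a hit. For scale, the closed ring has a C6-C9 distance of 1.56 Å at the product end of the path and an O2-C8 distance of 1.43 Å.

How far have the bonds come? One convention for these notes: by bond order is meant the Wiberg bond order in the IAO basis, by charge the IAO charge, at B3LYP-D3(BJ)/def2-SVP. The bond order of O2-C8 at the transition state, 0.44, is larger than that of C6-C9, 0.33. The three reacting bonds already present in the partners carry a bond order of 1.34 for C6-S4 at the transition state, a bond order of 1.42 for C9-C8 and a bond order of 1.10 for S4-O2. Counted as progress, C6-C9 stands at 34% of its change in bond order, and O2-C8 stands at 46% of its change in bond order. On average the two forming bonds stand at 40% of their change in bond order, with a synchronicity of 0.85 at the transition state. The blind forecast that the transition state would be central holds: this is a central transition state.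

Next the orbitals and the energies. Barriers are counted from the separated molecules; unless something else is named they are given in electronic energy, in the gas phase, at ωB97M-V/def2-TZVP//B3LYP-D3(BJ)/def2-SVP. On the orbital side, the gap from the HOMO of partner A to the LUMO of partner B at B3LYP-D3(BJ)/def2-SVP, 4.9 eV, and the gap from the HOMO of partner B to the LUMO of partner A at B3LYP-D3(BJ)/def2-SVP, 5.0 eV, are about the same. Distortion comes next: the electronic distortion energy of partner B at B3LYP-D3(BJ)/def2-SVP in the gas phase, 8.5 kcal/mol, is smaller than that of partner A, 13.9 kcal/mol. Against that stands an electronic interaction energy of -17.4 kcal/mol between the two distorted partners at the transition state at B3LYP-D3(BJ)/def2-SVP in the gas phase. The step as a whole comes to a -32.0 kcal/mol reaction energy in electronic energy between the separate, relaxed molecules of the two sides at ωB97M-V/def2-TZVP//B3LYP-D3(BJ)/def2-SVP in the gas phase.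

Final question: how high is the climb? One answer is a barrier in electronic energy above the separated molecules at B3LYP-D3(BJ)/def2-SVP in the gas phase that comes to 5.1 kcal/mol. The other is a barrier in electronic energy above the separated molecules at ωB97M-V/def2-TZVP//B3LYP-D3(BJ)/def2-SVP in the gas phase that comes to 17.4 kcal/mol. The blind forecast of 18.0 kcal/mol for the barrier in electronic energy above the separated molecules at ωB97M-V/def2-TZVP//B3LYP-D3(BJ)/def2-SVP in the gas phase came out 0.6 kcal/mol too high, which counts as a hit.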